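How high is the barrier of this step, and from where and at what level is that height counted?

The step as drawn is `C[C:4]([CH:5]=[CH2:6])=[CH2:1].C[C:2](C)=[CH:8]C(=O)C(F)(F)F>>C[C:4]1=[CH:5][CH2:6][C@@H:8](C(=O)C(F)(F)F)[C:2](C)(C)[CH2:1]1`. A methyl group sits on C4 of the diene, and C1 and C6 are its two methylene ends. On the other partner, C2 carries two methyl groups, and C8 carries a hydrogen and the trifluoroacetyl group. Two bonds must form, C6-C8 and C1-C2. C1-C4, C5-C6 and C2-C8 each drop to a single bond, and C4-C5 rises to a double bond. The product carries a ring of six carbons. As drawn, from left to right, this step is a Diels-Alder reaction.

The forecaster reasoned that the trifluoroacetyl group on C8 would pull electron density out of the C2-C8 double bond, which should make attack by the diene favourable. It judged that the two methyl groups on C2 would raise the barrier, since the new C1-C2 bond would form at a carbon that would become quaternary. The forecaster expected the change of two pi bonds into two sigma bonds to be strongly downhill. It expected the quaternary carbon and the lost conjugation between alkene and carbonyl to trim that release.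

Now the energies. Unless something else is named, barriers are counted from the separated molecules and given in electronic energy, in the gas phase, at ωB97M-V/def2-TZVP//B3LYP-D3(BJ)/def2-SVP. The calculation finds a barrier of 18.4 kcal/mol at ωB97M-V/def2-TZVP//B3LYP-D3(BJ)/def2-SVP in the gas phase, in electronic energy, above the separated molecules. On the height of the climb, the blind forecast of 20.0 kcal/mol for the barrier in electronic energy above the separated molecules at ωB97M-V/def2-TZVP//B3LYP-D3(BJ)/def2-SVP in the gas phase turned out 1.6 kcal/mol too high, which counts as a hit.

A second starting point brings a barrier of 21.0 kcal/mol at ωB97M-V/def2-TZVP//B3LYP-D3(BJ)/def2-SVP in the gas phase, in electronic energy, above the complex of the two partners. Counted from the complex of the two partners the barrier in electronic energy at B3LYP-D3(BJ)/def2-SVP in the gas phase is 5.2 kcal/mol higher than counted from the separated molecules. One caution: in a basis of this size each partner borrows the other's basis functions once the two are close, which lowers the complex and the transition state by a few kcal/mol against the separated molecules (basis-set superposition).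

The next question is the level of theory, with the geometries left as they are. On the geometries optimised at B3LYP-D3(BJ)/def2-SVP, the saddle point's and those of the minima on both sides, the barrier in electronic energy above the separated molecules in the gas phase comes to 11.5 kcal/mol at B3LYP-D3(BJ)/def2-SVP, 24.1 kcal/mol at B3LYP/6-31G(d), 15.5 kcal/mol at M06-2X/6-311+G(d,p), 17.9 kcal/mol at M06-2X/def2-TZVP and 18.4 kcal/mol at ωB97M-V/def2-TZVP. Read as shifts, from B3LYP-D3(BJ)/def2-SVP to B3LYP/6-31G(d)//B3LYP-D3(BJ)/def2-SVP the barrier, counted from the separated molecules, rises by 12.6 kcal/mol; both barriers are in electronic energy in the gas phase. In the same way, from B3LYP-D3(BJ)/def2-SVP to M06-2X/6-311+G(d,p)//B3LYP-D3(BJ)/def2-SVP the barrier, counted from the separated molecules, rises by 4.0 kcal/mol; both barriers are in electronic energy in the gas phase. The third shift is this: from B3LYP-D3(BJ)/def2-SVP to M06-2X/def2-TZVP//B3LYP-D3(BJ)/def2-SVP the barrier, counted from the separated molecules, rises by 6.4 kcal/mol; both barriers are in electronic energy in the gas phase.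

That leaves the place where the step leads. The path ends with a reaction energy of -38.5 kcal/mol at ωB97M-V/def2-TZVP//B3LYP-D3(BJ)/def2-SVP in the gas phase, in electronic energy, between the minima at the two ends of the path. Its two ends also carry a reaction energy of -33.7 kcal/mol at B3LYP-D3(BJ)/def2-SVP in the gas phase, in electronic energy, between the minima at the two ends of the path. The separate molecules give a reaction energy of -42.4 kcal/mol at ωB97M-V/def2-TZVP//B3LYP-D3(BJ)/def2-SVP in the gas phase, in electronic energy, between the separate, relaxed molecules of the two sides. The blind forecast of -32.0 kcal/mol for the reaction energy in electronic energy between the separate, relaxed molecules of the two sides at ωB97M-V/def2-TZVP//B3LYP-D3(BJ)/def2-SVP in the gas phase turned out 10.4 kcal/mol too high.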